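Which bonds have to break, and which have to gain order, in `CC(C)(C)[C@H:9]1[CH2:8][CH2:5][C:7]1=O>>CC(C)(C)[CH:9]=[CH2:8].O=[C:7]=[CH2:5]`? C5-C8 breaks and C9-C7 breaks. C5-C7 rises to a double bond and C8-C9 rises to a double bond. Those four bonds are the whole of the change, and all four belong to one ring.

The step drawn here, read from left to right, is a [2+2] cycloreversion of a cyclobutanone to a ketene and an alkene.

What is the reactant? It is `CC(C)(C)[C@H:9]1[CH2:8][CH2:5][C:7]1=O`, a cyclobutanone with a ring of four carbons. C7 is the carbonyl carbon, and in the ring it is bonded to C5 and to C9. C5 is also bonded to C8, and C8 is also bonded to C9, which closes the circuit of atoms.

What do the reacting atoms carry? C9 bears the tert-butyl group and one hydrogen, and it is the stereocentre of the molecule. C7 bears the oxygen of the carbonyl group. C5 and C8 are methylene carbons, each with two hydrogens. The ring therefore has a single carbon substituent, the tert-butyl group on C9, and that carbon stands right next to the carbonyl carbon.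

How do the two bonds that break relate to each other? They share no atom. C5-C8 joins the two methylene carbons. C9-C7 joins the carbon that bears the tert-butyl group to the carbonyl carbon. Each of the two thus has its own surroundings as drawn.

Where do the atoms end up? The ring opens into two molecules. C7 and C5 stay bonded and make up `[CH2:5]=[C:7]=O`, the ketene, with the oxygen on C7 and the two hydrogens on C5. C9 and C8 stay bonded and make up `[CH2:8]=[CH:9]C(C)(C)C`, the alkene, with the tert-butyl group and one hydrogen on C9 and a methylene end at C8. The stereocentre at C9 is gone in this product, where C9 is a carbon of the double bond.

Counted from the minimum at the reactant end of the path, the energies are electronic, at B3LYP-D3(BJ)/def2-SVP in the gas phase; how far a bond has come is measured by the share made of its change in Wiberg bond order from end to end of the path.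

53.7 kcal/mol is the barrier, +24.5 kcal/mol the reaction energy.

At the saddle point C5-C8 measures 2.49 Å (bond order 0.32) and C9-C7 measures 1.76 Å (bond order 0.60).

The 32 steps of its class, computed alike, have a median of 52% for how far the two breaking bonds have come at the saddle point, and eight of ten lie between 49% and 56%; here it is 52% on the mean: this step lies inside that span.

Cut in two at their median reaction energy, +22.7 kcal/mol, these steps part so: the less uphill half has its saddle points at a median of 51%, the other half at 52%: in this class the two halves do not part clearly; this step is of the more uphill half.

Three classes computed alike, in the order of their median reaction energies, each with that median and with the median of how far the bonds have come at its saddle points: 120 steps of the kind an epoxidation of an alkene by a peracid (the Prilezhaev reaction): -52.6 kcal/mol, 28%; 657 steps of the kind a 1,3-dipolar cycloaddition of a diazo compound to an alkene: -23.3 kcal/mol, 34%; this step's own class, 32 steps: +22.7 kcal/mol, 52%.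

Over the steps of this step's class the bond in C5-C8's place is the further along at the saddle point in 97 of every 100, the one in C9-C7's place in 0; in 3 the two are level or no call can be made; in this step C5-C8 is the further along. At the more reliable ωB97M-V/def2-TZVP the median reaction energy for the 1,3-dipolar cycloaddition of a diazo compound to an alkene would be about -31 kcal/mol in place of -23.3 kcal/mol.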